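`CC(=O)OC[C:6]1=[C:9](F)[C:5](=[O:8])[C:10](=[O:1])[O:4]1>>CC(=O)OC[C:6]([C:9](F)=[C:5]=[O:8])=[O:4].[C-:10]#[O+:1]`

`Fc1ccc([C:6]2=[C:9](F)[C:5](=[O:8])[C:10](=[O:1])[O:4]2)cc1>>[O+:1]#[C-:10].Fc1ccc([C:6](=[O:4])[C:9](F)=[C:5]=[O:8])cc1`

As drawn, from left to right, either reaction is a loss of carbon monoxide from a furan-2,3-dione to an alpha-oxoketene.

The acetoxymethyl member and the 4-fluorophenyl member share one core: a five-membered ring with one oxygen among its atoms and a fluorine on one ring carbon. Going round the ring, O4 is bonded to C10 and C6, C6 is double-bonded to C9, C9 carries the fluorine and is bonded to C5, and C5 is bonded to C10. C5 bears the carbonyl oxygen O8, and C10 bears the carbonyl oxygen O1, which makes C10 with O4 a cyclic ester. In both members, two bonds break and none forms: O4-C10 breaks and C10-C5 breaks, and the ring opens. O4-C6 rises to a double bond, C9-C6 drops to a single bond and C5-C9 rises to a double bond, while C10-O1 becomes the triple bond of carbon monoxide. The one group that is changed stands on C6: the acetoxymethyl member carries a methylene carbon linked through oxygen to an acetyl group, and the 4-fluorophenyl member carries a benzene ring with a fluorine opposite the point of attachment. C6 is an end of neither breaking bond and is directly bonded to O4, an end of O4-C10. The products of each member are carbon monoxide, from C10 and O1, and an open-chain alpha-oxoketene, in which C6 is the ketone carbon bearing the varied group, C9 carries the fluorine and C5 is the ketene carbon bonded to O8.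

The two barriers have the same kind of zero: the reactant at its lowest located minimum; the barriers are given in electronic energy, in the gas phase; the geometries come from B3LYP-D3(BJ)/def2-SVP for both levels; a gap is called only where it is larger than 1.0 kcal/mol. The acetoxymethyl member comes to a barrier of 28.4 kcal/mol at B3LYP-D3(BJ)/def2-SVP, the 4-fluorophenyl member to one of 35.9 kcal/mol; the acetoxymethyl member's is the lower by 7.5 kcal/mol. The barriers at B3LYP-D3(BJ)/def2-TZVP are 24.9 kcal/mol for the acetoxymethyl member and 32.1 kcal/mol for the 4-fluorophenyl member; the acetoxymethyl member's is the lower by 7.2 kcal/mol. The barriers move by -3.5 kcal/mol for the acetoxymethyl member and by -3.8 kcal/mol for the 4-fluorophenyl member between B3LYP-D3(BJ)/def2-SVP and B3LYP-D3(BJ)/def2-TZVP; the gap, the 4-fluorophenyl member's barrier less the acetoxymethyl member's, goes from +7.5 kcal/mol to +7.2 kcal/mol: a move of 0.3 kcal/mol. Among 391 counted pairs that 284 reactions of the class form, the median size of a barrier's move is 3.5 kcal/mol, that of a gap's move 0.2 kcal/mol; 0.7 kcal/mol or less is the move of eight gaps in ten; of the 226 pairs whose gap is called at B3LYP-D3(BJ)/def2-SVP, the order at B3LYP-D3(BJ)/def2-TZVP is the same in 209, the reverse in none and too close to call in 17; the class's count takes in this pair too. Turning to a further pair of the class, what the gap is at B3LYP-D3(BJ)/def2-SVP serves as the estimate at B3LYP-D3(BJ)/def2-TZVP, and eight of ten stay within 0.7 kcal/mol of that; a barrier by itself moves by 3.5 kcal/mol in the median, at least twice as far as a gap (0.2 kcal/mol); these numbers are on the change of level alone, not on how true either level is. With 0.3 kcal/mol, the move of this pair's gap lies within the allowance of 0.7 kcal/mol; and the order stands: the lower barrier is the acetoxymethyl member's at B3LYP-D3(BJ)/def2-SVP and at B3LYP-D3(BJ)/def2-TZVP.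

How often such an estimate holds was counted on some computed cases of the class; for further cases it may hold less often.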